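`COC[N+:2]([B-:6](C)(C)[CH2:8][CH:9]=[CH2:5])=[CH2:4]`

We have two bonds to watch on this board: C5-C4 has to form and C8-B6 has to break. Let us write the step out in full: `COC[N+:2]([B-:6](C)(C)[CH2:8][CH:9]=[CH2:5])=[CH2:4]>>COC[N:2]([B:6](C)C)[CH2:4][CH2:5][CH:9]=[CH2:8]`.

The step drawn here, read from left to right, is a transfer of the allyl group from boron to the imine carbon within the adduct of an allylborane with an imine, over a ring of six, giving an aminoborane.

Let us read the left side slowly. N2 carries a positive formal charge, a double bond to the methylene carbon C4, a methoxymethyl group and the boron atom B6. B6 carries a negative formal charge, two methyl groups and the allyl chain C8, C9, C5, whose double bond lies between C9 and C5. On the right side neither atom carries a formal charge. N2 is bonded to C4 and to B6, and B6 keeps its two methyl groups. C4 now holds the chain through C5, and the chain ends in a double bond between C9 and C8.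

So the allyl chain changes its point of attachment: it parts from B6 at C8 and joins C4 through C5. The drawing asks for further changes in the same step. C5-C9 drops to a single bond, C9-C8 rises to a double bond, and N2-C4 drops to a single bond. Let us trace the ring with a finger: N2, B6, C8, C9, C5, C4 and back to N2, with the new bond C5-C4 closing it. The calculation finds a boat for these six atoms at the transition state.

We fix our terms now: the level is B3LYP-D3(BJ)/def2-SVP in the gas phase and the energies are given in electronic energy, unless something else is named; a barrier is counted from the minimum at the reactant end of the path. For the bonds, bond orders are Wiberg bond orders in the IAO basis and charges are IAO charges.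

Now we can put our questions to the path, one at a time. Where does the transition state lie? The transition state comes at 43% of the stretch of the path in which the bonds change. We look at C5-C4 and C8-B6 at that point: at 43% of the stretch of the path in which the bonds change the electronic energy at B3LYP-D3(BJ)/def2-SVP in the gas phase is 7.0 kcal/mol above the minimum at the reactant end of the path, with C5-C4 at 2.26 Å (bond order 0.34), C8-B6 at 1.95 Å (0.56).

How high is the climb to this saddle point? We have a barrier of 7.0 kcal/mol in electronic energy above the minimum at the reactant end of the path at B3LYP-D3(BJ)/def2-SVP in the gas phase, and beside it stands a barrier of 11.5 kcal/mol in electronic energy above the minimum at the reactant end of the path at ωB97M-V/def2-TZVP//B3LYP-D3(BJ)/def2-SVP in the gas phase.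

How far along in bond order does the transition state stand? The two forming and breaking bonds have made 35% of their change in bond order at the transition state, on average: by that measure (under 40% early, over 60% late) it is early; where it lies on the way, in per cent of the stretch, is another measure.

The path runs in one stage.

We look at the same two bonds once more, C5-C4 and C8-B6, on the other side of the saddle point: at 99% of the stretch of the path in which the bonds change the electronic energy at B3LYP-D3(BJ)/def2-SVP in the gas phase is 21.2 kcal/mol below the minimum at the reactant end of the path, with C5-C4 at 1.59 Å (bond order 0.94), C8-B6 at 2.66 Å (0.05).

The point at 99% of that stretch is not the path's end: its energy stands 11.1 kcal/mol above the minimum at the product end of the path. The step has a -32.3 kcal/mol reaction energy in electronic energy between the minima at the two ends of the path at B3LYP-D3(BJ)/def2-SVP in the gas phase.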